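`F[C:3]F.C[C:2](C)=[CH:9]c1ccco1`

The carbene carbon C3 carries two fluorine atoms and nothing else. In the alkene, C2 bears two methyl groups, while C9 bears one hydrogen and a furan ring, attached through the ring carbon next to the oxygen. The step is drawn as `F[C:3]F.C[C:2](C)=[CH:9]c1ccco1>>C[C:2]1(C)[C:3](F)(F)[C@H:9]1c1ccco1`. The bonds C3-C2 and C3-C9 form, and C2-C9 drops to a single bond. The drawn product holds a three-membered ring. The step drawn here, read from left to right, is an addition of a singlet carbene to an alkene (cyclopropanation).

What is open can be put plainly. How high is the barrier of this step, and what does that figure refer to? Which kind of energy stands behind it, and from which zero is it counted?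

Throughout, energies are given in electronic energy at ωB97M-V/def2-TZVP//B3LYP-D3(BJ)/def2-SVP in the gas phase and a barrier is counted from the separated molecules, unless something else is named. The step has a barrier that comes to 6.0 kcal/mol above the separated molecules, in electronic energy at ωB97M-V/def2-TZVP//B3LYP-D3(BJ)/def2-SVP in the gas phase. The other kinds of energy can now be taken in turn, beginning from this bare figure. Zero-point energy enters with a barrier that comes to 7.3 kcal/mol above the separated molecules, in electronic energy with zero-point energy at ωB97M-V/def2-TZVP//B3LYP-D3(BJ)/def2-SVP in the gas phase. Enthalpy comes next, with a barrier that comes to 6.6 kcal/mol above the separated molecules, in enthalpy at ωB97M-V/def2-TZVP//B3LYP-D3(BJ)/def2-SVP in the gas phase. Free energy then brings a barrier that comes to 19.4 kcal/mol above the separated molecules, in free energy (harmonic, 1 atm) at ωB97M-V/def2-TZVP//B3LYP-D3(BJ)/def2-SVP in the gas phase. A separate treatment of the low modes gives a barrier that comes to 19.8 kcal/mol above the separated molecules, in free energy (low modes after Grimme, 1 atm) at ωB97M-V/def2-TZVP//B3LYP-D3(BJ)/def2-SVP in the gas phase. The standard state of a free energy for dissolved species is the fixed concentration at which each of them is taken to be present. On that footing the step has a barrier that comes to 17.5 kcal/mol above the separated molecules, in free energy (harmonic, 1 M) at ωB97M-V/def2-TZVP//B3LYP-D3(BJ)/def2-SVP in the gas phase. The low-mode treatment on the same footing gives a barrier that comes to 17.9 kcal/mol above the separated molecules, in free energy (low modes after Grimme, 1 M) at ωB97M-V/def2-TZVP//B3LYP-D3(BJ)/def2-SVP in the gas phase.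

From where is the climb counted? Every figure so far starts from the separated molecules. The two partners also form a complex, and this minimum at the reactant end of the path is a second possible zero. Counted from it, the step has a barrier that comes to 9.9 kcal/mol above the complex of the two partners, in electronic energy at ωB97M-V/def2-TZVP//B3LYP-D3(BJ)/def2-SVP in the gas phase. Free energy on that zero gives a barrier that comes to 13.2 kcal/mol above the complex of the two partners, in free energy (harmonic, 1 M) at ωB97M-V/def2-TZVP//B3LYP-D3(BJ)/def2-SVP in the gas phase.

How far apart do the two zeros lie at the level of the geometries? Counted from the complex of the two partners the barrier in electronic energy at B3LYP-D3(BJ)/def2-SVP in the gas phase is 6.0 kcal/mol higher than counted from the separated molecules. One caution: in a basis of this size each partner borrows the other's basis functions once the two are close, which lowers the complex and the transition state by a few kcal/mol against the separated molecules (basis-set superposition).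

Where does the step lead? The path has a reaction energy of -44.6 kcal/mol between the minima at the two ends of the path, in electronic energy at B3LYP-D3(BJ)/def2-SVP in the gas phase. The step shows a reaction energy of -42.9 kcal/mol between the minima at the two ends of the path, in electronic energy at ωB97M-V/def2-TZVP//B3LYP-D3(BJ)/def2-SVP in the gas phase.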